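One molecule goes to two products here: what changes in it, and how high is the barrier of that step?

Begin with what the drawing carries: in `C/[C:9](=[N:8]/[CH3:5])[CH2:7]C>>C[CH3:7].C[C-:9]=[N+:8]=[CH2:5]` the carbon C9 bears a methyl group and an ethyl group, attached through the methylene carbon C7, and it is double-bonded to N8, whose other substituent is the methyl carbon C5.

The steps of one class all share one pattern of changing bonds between the same elements; in this step a carbon-hydrogen bond forms, a carbon-carbon bond breaks, a carbon-hydrogen bond breaks and a carbon-nitrogen single bond becomes a double bond; the members are steps that start from one molecule, taken from two public data sets and computed anew.

In the steps of one class the same bonds change and the same ones share an atom; the members have at most 10 non-hydrogen atoms.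

The reactant `C[CH2:7]/[C:9](C)=[N:8]\[CH3:5]` is an imine with no ring and no formal charge. Neither C9 nor N8 carries a hydrogen. The hydrogen at stake is H5, one of the three on the methyl carbon C5. C7 carries two hydrogens and a methyl group beside its bond to C9. C5 and C7 are linked through N8 and C9, a chain of four heavy atoms, and H5 is taken from one end of that chain to the other. C5-H5 breaks, and C7-H5 forms. C7-C9 breaks, and the ethyl group is lost from C9. C7 now bears three hydrogens and its methyl group, and this product is ethane, `CC`. The other product is `[CH2:5]=[N+:8]=[C-:9]C`. In it, C5-N8 rises to a double bond, C5 is a methylene end with two hydrogens, N8 bears a formal positive charge, and C9, with the methyl group as its one substituent, bears a formal negative charge.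

Measured from the minimum at the reactant end of the path, the two barriers share one level, B3LYP-D3(BJ)/def2-SVP, which also gave geometries and harmonic frequencies; the gas counts as ideal, 1 atm, 298.15 K; in this class one molecule passes through the saddle point. A free energy of activation holds more than the electronic barrier: the changes in zero-point energy and thermal enthalpy, and the entropy change times minus the temperature. In free energy the barrier of this step reads 78.7 kcal/mol, in electronic energy 85.9 kcal/mol: they differ by the correction, -7.2 kcal/mol. A lone molecule gives up neither its translation nor much of its rotation on the way up, so the entropy term stays small: -1.9 kcal/mol. Over 69 counted steps of the class: a median correction of -6.3 kcal/mol, -7.3 kcal/mol to -4.1 kcal/mol for four in five; this step's correction lies inside that range. A margin of 2.2 kcal/mol around the electronic barrier less 6.3 kcal/mol took in at least four in five of these steps: keep it for a further step. Applied here the rule yields 79.6 kcal/mol, the calculation 78.7 kcal/mol; that leaves 0.9 kcal/mol, which is inside the margin. With the geometries unchanged, a better level, ωB97M-V/def2-TZVP, gives this step an electronic barrier of 93.6 kcal/mol.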